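Take the drawing and read off the groups at the reacting atoms: `CCC[c:2]1[n:3][n:6][cH:9][n:11][n:7]1.[CH:10]#[CH:4]>>CCC[C@:2]12[N:3]=[N:6][C@H:9]([N:11]=[N:7]1)[CH:4]=[CH:10]2`.

As drawn, from left to right, this step is a Diels-Alder reaction of an azine with an alkyne.

What sits at those atoms? On the azine, C2 carries a propyl group and C9 carries a hydrogen atom. This molecule is a tetrazine, a six-membered ring of C2, N3, N6, C9, N11 and N7, and each of its carbons has nitrogen on both sides: N3 and N7 flank C2, while N6 and N11 flank C9. The alkyne is acetylene, and its carbons C10 and C4 each carry one hydrogen atom. Which bonds are new? Two bonds form: C2-C10 and C9-C4. And what happens inside the ring? C2-N3, C2-N7, N6-C9 and N11-C9 each drop to a single bond, whereas N3-N6 and N7-N11 each rise to a double bond. On the alkyne, the triple bond C10-C4 becomes a double bond. What do you get? A bicyclic product, in which three two-atom bridges join C2 and C9, and each of these two carbons now bears four single bonds.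

In this class two molecules meet at the saddle point; level, geometries and harmonic frequencies: B3LYP-D3(BJ)/def2-SVP, gas phase; both barriers count from the separated molecules. Vibrations keep half a quantum each even at absolute zero: the zero-point energy; its change on the way to the saddle point goes into the barrier. A correction of +1.3 kcal/mol leads from this step's barrier of 13.8 kcal/mol in electronic energy to 15.1 kcal/mol with zero-point energy. Four in five corrections among 182 counted steps of this class fall between +0.8 kcal/mol and +1.5 kcal/mol; the median is +1.1 kcal/mol; the step told here lies inside that range. A margin of 0.4 kcal/mol around the electronic barrier plus 1.1 kcal/mol took in at least four in five of these steps: keep it for a further step. Here: 14.9 kcal/mol by the sum, 15.1 kcal/mol by the calculation: 0.2 kcal/mol apart, inside the margin.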